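`CO[C:5]#[CH:1].C[S:6][OH:4]`

Which bonds change when methanesulfenic acid adds to methoxyethyne, and how high is the barrier of that step? The alkyne carries a methoxy group on C5 and a hydrogen on C1; in the sulfenic acid, S6 carries a methyl group and is bonded to O4, which bears H4. The reaction as drawn is `CO[C:5]#[CH:1].C[S:6][OH:4]>>CO/[CH:5]=[CH:1]/[S@:6](C)=[O:4]`. The step drawn here, read from left to right, is a syn addition of a sulfenic acid to an alkyne over five centres, giving the vinyl sulfoxide. Two bonds form and one breaks. O4-H4 breaks, and C5-H4 forms at the methoxy-bearing carbon. C1-S6 forms at the other alkyne carbon. C5-C1 drops to a double bond, and S6-O4 rises to a double bond. In the product, C5 bears the methoxy group and the former H4, C1 bears its hydrogen and S6, and O4 is the sulfoxide oxygen, with no hydrogen on it. The two barriers are taken from the separated molecules; one level serves throughout, B3LYP-D3(BJ)/def2-SVP in the gas phase, for geometries and harmonic frequencies too; in this class two molecules meet at the saddle point. At absolute zero the vibrations still hold energy, the zero-point energy; its change up to the saddle point corrects the electronic barrier. For this step the calculation gives 9.1 kcal/mol in electronic energy and 8.4 kcal/mol with zero-point energy: its correction is -0.7 kcal/mol. Four in five corrections among 338 counted steps of this class fall between -1.6 kcal/mol and -0.7 kcal/mol; the median is -1.3 kcal/mol; the step told here lies at the upper end of that range. An estimate for a further step of the class: its electronic barrier with 1.3 kcal/mol taken off, give or take 0.6 kcal/mol; at least four counted steps in five bear that out. Here: 7.8 kcal/mol with the median correction, 8.4 kcal/mol by the calculation: 0.6 kcal/mol apart, inside the margin.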